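Student: In this allyl vinyl ether, which atom's charge changes most on the way to the transition state: is it the methylene carbon next to the ether oxygen of the allyl group?

Tutor: Here is the reaction as drawn: `CC(C)(C)O/[CH:8]=[CH:5]/[O:2][CH2:6][CH:1]=[CH2:9]>>CC(C)(C)O[C@H:8]([CH2:9][CH:1]=[CH2:6])[CH:5]=[O:2]`. The reactant is an allyl ether of an enol whose double bond also bears a tert-butoxy group; the product is an aldehyde with the allyl group on the carbon next to the formyl group. C8-C9 forms and O2-C6 breaks.

In e, and in the order reactant end of the path, transition state, product end, the labelled atoms bear these IAO charges, at B3LYP-D3(BJ)/def2-SVP: C8 -0.04, 0.03, 0.06; C5 0.01, 0.11, 0.27; O2 -0.33, -0.43, -0.37; C6 -0.04, -0.16, -0.30; C1 -0.13, -0.16, -0.12; C9 -0.29, -0.25, -0.24.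

C6 is the very carbon you asked about, the methylene of the allyl group bonded to the ether oxygen O2 on one side and to the vinyl carbon C1 on the other, and on the way to the transition state C6 has become more negative by 0.12 e: the largest such shift among the labelled atoms. By the transition state about half of the shift in charge on the labelled atoms has taken place.

Once more in the order reactant end of the path, transition state, product end, the bonds that change have these Wiberg orders (IAO basis, at B3LYP-D3(BJ)/def2-SVP): C8-C9 0.00, 0.22, 0.97; O2-C6 0.95, 0.37, 0.00; C5-O2 1.06, 1.43, 1.94; C6-C1 1.02, 1.41, 1.97; C8-C5 1.77, 1.43, 0.95; C1-C9 1.97, 1.57, 1.03.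

O2-C6 is the link between the ether oxygen and the allyl methylene, while C8-C9 joins the carbon bearing the tert-butoxy group to the terminal methylene of the allyl group; of the bonds that form or break, O2-C6, which breaks, has come furthest at the transition state, 62% of its change in bond order, and C8-C9, which forms, least, 23%. Over the bonds that form or break (C8-C9 and O2-C6), and not over those that only change their order, the synchronicity at the transition state comes to 0.54; at 1 all of them would have gone through the same share of their change in bond order.

Reactant end of the path, transition state, product end: in that order, the sum of the Wiberg orders of the changing bonds that end at one atom: C6 (O2-C6 and C6-C1): 1.97, 1.78, 1.97, the transition state's the lowest of the three.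

The reacting atoms form a ring of six atoms at the transition state, a boat, and for reaching it the calculation finds a barrier of 34.9 kcal/mol in electronic energy above the reactant at its lowest located minimum at ωB97M-V/def2-TZVP//B3LYP-D3(BJ)/def2-SVP in the gas phase.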